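In `C[C:2](=[O:1])[SiH2:7]c1ccccc1F>>C[C:2][O:1][SiH2:7]c1ccccc1F`, the bond to be made is Si7-O1 and the bond to be broken is Si7-C2: silicon leaves the carbonyl carbon C2 for the carbonyl oxygen O1, the atom directly bonded to C2. The reactant is a carbonyl compound with silicon attached straight to the carbonyl carbon. The carbon part at the carbonyl is an acetyl group: C2 bears a methyl group besides O1 and Si7. Si7 bears two hydrogens and a fluorinated phenyl ring. The aromatic ring has six carbon atoms. Its one fluorine stands on the ring carbon next to the one attached to Si7, the ortho position, and the ring has no other substituent. Neither C2 nor O1 bears a hydrogen. In the same step, C2-O1 drops to a single bond. The product is a carbene in which C2 has two bonds, to its methyl group and to O1, and O1 links C2 and Si7 as an oxygen with a single bond on each side.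

The numbers of 48 reactions of our own computing, each, as drawn, a 1,2-shift of silicon from carbon to oxygen in an acylsilane, stand together on a card (a summary in numbers, counted over reactions of one class) of this reaction's class; they all start from an acylsilane with three hydrogens or three methyl groups on silicon, or an acetylsilane with two hydrogens and a carbon group on silicon. Energies are electronic energies at ωB97M-V/def2-TZVP//B3LYP-D3(BJ)/def2-SVP in the gas phase; a barrier counts from the minimum at the reactant end of the path. 29.3 kcal/mol is the card's median barrier, and 27.7 kcal/mol to 30.5 kcal/mol holds eight of ten of its barriers. Tried on its own members, each left out in turn, the median of the others misses the calculated barrier by 0.9 kcal/mol on the mean; 85% of these estimates lie within two kcal/mol. The card's estimate for this reaction, made without it, comes to 29.3 kcal/mol. This reaction's own calculation finds a barrier of 29.5 kcal/mol. Of the card's barriers eight in ten fill a range, and this one lies inside it. The estimate stands 0.2 kcal/mol too low, which is smaller than the 0.9 kcal/mol that the card errs by on the mean. At the saddle point, eight of ten of the card's reactions show Si7-O1 at 1.81 Å to 1.89 Å; estimate 1.84 Å, calculation 1.82 Å; eight of ten of the card's reactions show Si7-C2 at 2.04 Å to 2.09 Å; estimate 2.06 Å, calculation 2.08 Å.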